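`[CH:4]#[N+:5][O-:9].CS[CH:3]=[CH2:1]`

Two bonds have to be made: C4-C1 forms and O9-C3 forms. No bond of the drawn structures is broken outright. The reactants are `[CH:4]#[N+:5][O-:9]` and `CS[CH:3]=[CH2:1]`, and the product is `CS[C@H:3]1[O:9][N:5]=[CH:4][CH2:1]1`. In the three-atom reactant, C4 is drawn with a triple bond to N5, N5 carries a formal positive charge, and O9 carries a formal negative charge. In the alkene, C1 is the methylene end and C3 bears the methylthio group. The carbon terminus C4 therefore meets the unsubstituted carbon, while the oxygen terminus O9 meets the sulfur-bearing carbon. As the ring closes, C4-N5 drops to a double bond and C1-C3 drops to a single bond. The product is a ring of five members as drawn, with both formal charges gone and with C3 as a stereocentre that holds oxygen and sulfur side by side. At the saddle point the reacting atoms C1, C3, O9, N5 and C4 form a ring of five atoms.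

The saddle point and the minima on both sides were optimised at B3LYP-D3(BJ)/def2-SVP in the gas phase; every other level enters as a single point on those structures. A convention for the energies is needed at this point: unless something else is named, an energy here is an electronic energy at B3LYP-D3(BJ)/def2-SVP in the gas phase, and a barrier is counted from the separated molecules. How high is the barrier of this step, and by how much does the number differ when another level evaluates the same set of structures? What does each of the three other levels do to the energy of reaction?

The shifts are taken level by level. In electronic energy in the gas phase, the change from B3LYP-D3(BJ)/def2-SVP to M06-2X/def2-TZVP//B3LYP-D3(BJ)/def2-SVP raises the barrier, counted from the separated molecules, by 6.9 kcal/mol. For the next level of the series, in electronic energy in the gas phase, the change from B3LYP-D3(BJ)/def2-SVP to ωB97M-V/def2-TZVP//B3LYP-D3(BJ)/def2-SVP raises the barrier, counted from the separated molecules, by 5.6 kcal/mol. For the remaining one, in electronic energy in the gas phase, the change from B3LYP-D3(BJ)/def2-SVP to ωB97X-D/def2-TZVP//B3LYP-D3(BJ)/def2-SVP raises the barrier, counted from the separated molecules, by 6.6 kcal/mol.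

The barriers themselves come in the same order, starting from the level of the geometry. The optimisation itself yields a barrier of 6.6 kcal/mol in electronic energy above the separated molecules at B3LYP-D3(BJ)/def2-SVP in the gas phase. The single points then give a barrier of 13.5 kcal/mol in electronic energy above the separated molecules at M06-2X/def2-TZVP//B3LYP-D3(BJ)/def2-SVP in the gas phase. Next stands a barrier of 12.1 kcal/mol in electronic energy above the separated molecules at ωB97M-V/def2-TZVP//B3LYP-D3(BJ)/def2-SVP in the gas phase. The series of barriers closes with a barrier of 13.2 kcal/mol in electronic energy above the separated molecules at ωB97X-D/def2-TZVP//B3LYP-D3(BJ)/def2-SVP in the gas phase.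

The energy of reaction compares the five-membered product with the two free reactants. For this quantity the calculation finds a reaction energy of -44.1 kcal/mol in electronic energy between the separate, relaxed molecules of the two sides at B3LYP-D3(BJ)/def2-SVP in the gas phase. The corresponding single points lead to a reaction energy of -47.6 kcal/mol in electronic energy between the separate, relaxed molecules of the two sides at M06-2X/def2-TZVP//B3LYP-D3(BJ)/def2-SVP in the gas phase. Then comes a reaction energy of -50.5 kcal/mol in electronic energy between the separate, relaxed molecules of the two sides at ωB97M-V/def2-TZVP//B3LYP-D3(BJ)/def2-SVP in the gas phase. The fourth value is a reaction energy of -46.1 kcal/mol in electronic energy between the separate, relaxed molecules of the two sides at ωB97X-D/def2-TZVP//B3LYP-D3(BJ)/def2-SVP in the gas phase.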